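`N#C[C:2]1(C#N)[CH2:1][N:8]1c1ccoc1`

Look at the reactant with me, starting from its ring. You have a three-membered ring in front of you, made of two carbons and a nitrogen. C2 carries two cyano groups, C1 is a plain methylene end, and N8 carries a furan ring. Written out, the step is `N#C[C:2]1(C#N)[CH2:1][N:8]1c1ccoc1>>N#C[C-:2](C#N)[N+:8](c1ccoc1)=[CH2:1]`.

The step drawn here, read from left to right, is a ring opening of an aziridine to an azomethine ylide.

Now compare the two sides. C2-C1 breaks. N8-C1 rises to a double bond. The furan ring stays on N8, and both cyano groups stay on C2. What about the formal charges? The product carries a positive one on N8 and a negative one on C2.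

So you have three questions to keep in mind. How high is the climb to the saddle point? From which point do you count it? And what becomes of the number when you change the method while keeping the geometries?

Before any energy, you need the convention: unless something else is named, an energy here is an electronic energy at ωB97M-V/def2-TZVP on geometries from B3LYP-D3(BJ)/def2-SVP in the gas phase, and a barrier is counted from the reactant at its lowest located minimum. For this saddle point, the calculation finds a 33.6 kcal/mol barrier in electronic energy above the reactant at its lowest located minimum at ωB97M-V/def2-TZVP//B3LYP-D3(BJ)/def2-SVP in the gas phase.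

Where else can you start the count? The path has a minimum of its own at its reactant end, and you can take that as your zero. The same saddle point then carries a 32.7 kcal/mol barrier in electronic energy above the minimum at the reactant end of the path at ωB97M-V/def2-TZVP//B3LYP-D3(BJ)/def2-SVP in the gas phase.

Now go back to the lowest minimum as your zero, hold the structures fixed and swap the method. The barrier in electronic energy above the reactant at its lowest located minimum in the gas phase, always with the saddle point and the minima on both sides as optimised at B3LYP-D3(BJ)/def2-SVP, comes to 25.6 kcal/mol at B3LYP-D3(BJ)/def2-SVP, 26.9 kcal/mol at B3LYP/6-31G(d), 29.2 kcal/mol at PBE0-D3(BJ)/def2-SVP, 32.0 kcal/mol at ωB97X-D/def2-TZVP and 33.6 kcal/mol at ωB97M-V/def2-TZVP.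

How far does each entry stand from the method that made the geometries? Take them one at a time. In electronic energy in the gas phase, the change from B3LYP-D3(BJ)/def2-SVP to B3LYP/6-31G(d)//B3LYP-D3(BJ)/def2-SVP raises the barrier, counted from the reactant at its lowest located minimum, by 1.3 kcal/mol. Next, in electronic energy in the gas phase, the change from B3LYP-D3(BJ)/def2-SVP to PBE0-D3(BJ)/def2-SVP//B3LYP-D3(BJ)/def2-SVP raises the barrier, counted from the reactant at its lowest located minimum, by 3.6 kcal/mol. Then, in electronic energy in the gas phase, the change from B3LYP-D3(BJ)/def2-SVP to ωB97X-D/def2-TZVP//B3LYP-D3(BJ)/def2-SVP raises the barrier, counted from the reactant at its lowest located minimum, by 6.4 kcal/mol.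

Finally, where does the step lead, once the ring is open? The step has a reaction energy in electronic energy between the minima at the two ends of the path at B3LYP-D3(BJ)/def2-SVP in the gas phase that comes to -2.3 kcal/mol. It also has a reaction energy in electronic energy between the minima at the two ends of the path at ωB97M-V/def2-TZVP//B3LYP-D3(BJ)/def2-SVP in the gas phase that comes to 6.3 kcal/mol.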